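Start with the groups around the reacting atoms in `CO[c:5]1[cH:2][cH:1]o[cH:4]1.Fc1cccc([CH:6]=[O:3])c1>>CO[C:5]1=[CH:2][C@H:1]2O[C@@H:4]1[C@@H:6](c1cccc(F)c1)[O:3]2`. On the left you see a methoxy group on C5, and C5 is bonded to C4, one of the two ring carbons beside the ring oxygen. C1 is the other such carbon, and C2 links it to C5. On the right, the carbonyl carbon C6 carries an aryl ring with a fluorine, and O3 is its oxygen.

What must change? C4-C6 forms and C1-O3 forms, and the old ring oxygen stays between C1 and C4 as a bridge. C5-C2 rises to a double bond, while C6-O3 drops to a single bond. The step drawn here, read from left to right, is a hetero-Diels-Alder reaction of a diene with a heterodienophile.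

What would you expect from these structures? The forecaster reasoned that the ring would lose its aromatic stabilisation. It reasoned that the strong carbonyl pi bond would also have to break. The forecaster concluded that the barrier should stand above that of an ordinary diene and alkene pair. The forecaster expected the two new sigma bonds to nearly balance those losses, and it expected the product to lie below the separated reactants.

So how high is the climb? Energies are given in electronic energy at ωB97M-V/def2-TZVP//B3LYP-D3(BJ)/def2-SVP in the gas phase and a barrier is counted from the separated molecules, unless something else is named. The calculation places the saddle point at a barrier of 17.4 kcal/mol above the separated molecules, in electronic energy at ωB97M-V/def2-TZVP//B3LYP-D3(BJ)/def2-SVP in the gas phase. The blind forecast of 25.0 kcal/mol for the barrier in electronic energy above the separated molecules at ωB97M-V/def2-TZVP//B3LYP-D3(BJ)/def2-SVP in the gas phase came out 7.6 kcal/mol too high.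

But which number do you quote? Go through the kinds of energy in turn. The next one gives a barrier of 18.9 kcal/mol above the separated molecules, in electronic energy with zero-point energy at ωB97M-V/def2-TZVP//B3LYP-D3(BJ)/def2-SVP in the gas phase. The enthalpy of activation is the heat content of the saddle point minus that of the separated molecules. For that quantity you find a barrier of 18.2 kcal/mol above the separated molecules, in enthalpy at ωB97M-V/def2-TZVP//B3LYP-D3(BJ)/def2-SVP in the gas phase. Free energy brings a barrier of 32.5 kcal/mol above the separated molecules, in free energy (harmonic, 1 atm) at ωB97M-V/def2-TZVP//B3LYP-D3(BJ)/def2-SVP in the gas phase. Treating the low modes and moving the standard state brings you to a barrier of 31.5 kcal/mol above the separated molecules, in free energy (low modes after Grimme, 1 M) at ωB97M-V/def2-TZVP//B3LYP-D3(BJ)/def2-SVP in the gas phase.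

Now keep the geometries and change the method. With the saddle point and the minima on both sides kept as optimised at B3LYP-D3(BJ)/def2-SVP, the barrier in electronic energy above the separated molecules in the gas phase comes to 16.5 kcal/mol at B3LYP-D3(BJ)/def2-SVP, 15.6 kcal/mol at M06-2X/6-31G(d), 18.1 kcal/mol at ωB97X-D/6-311+G(d,p), 16.7 kcal/mol at ωB97X-D/def2-SVP and 17.4 kcal/mol at ωB97M-V/def2-TZVP. Take the larger Pople basis set on the list. With B3LYP-D3(BJ)/def2-SVP as the reference, ωB97X-D/6-311+G(d,p)//B3LYP-D3(BJ)/def2-SVP gives a barrier, counted from the separated molecules, that is 1.6 kcal/mol higher, in electronic energy in the gas phase.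

And what does a continuum solvent do to the saddle point? At B3LYP-D3(BJ)/def2-SVP, in electronic energy, the SMD (solvation model based on density) continuum model of acetonitrile in place of the gas phase moves the barrier, counted from the separated molecules, by 0.5 kcal/mol: the two values count as about the same.

Where does the step lead? The step has a -3.7 kcal/mol reaction energy between the separate, relaxed molecules of the two sides, in electronic energy at ωB97M-V/def2-TZVP//B3LYP-D3(BJ)/def2-SVP in the gas phase. The blind forecast of -6.0 kcal/mol for the reaction energy in electronic energy between the separate, relaxed molecules of the two sides at ωB97M-V/def2-TZVP//B3LYP-D3(BJ)/def2-SVP in the gas phase came out 2.3 kcal/mol too low. The path has a 1.0 kcal/mol reaction energy between the minima at the two ends of the path, in electronic energy at ωB97M-V/def2-TZVP//B3LYP-D3(BJ)/def2-SVP in the gas phase.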